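A: Here is the step as drawn: `c1(ccc(cc1)-c1cc(Cl)c(N(C[CH:8]=[CH2:5])C(CC/C=C(\c2ccc(C)cc2Cl)C)=O)[c:6]c1)CC(=O)O>>c1cc(C)cc(c1/C(C)=C\CCC(=O)N1C[C@H:8]([CH2:5])[c:6]2cc(-c3ccc(CC(=O)O)cc3)cc(Cl)c21)Cl`. The one bond to make is C8-C6, and nothing drawn breaks. C5-C8 becomes a single bond.

B: What sits on the reacting atoms?

A: C6 is the radical carbon of the aryl ring, next to the ring carbon that bears the amide nitrogen. C8 is the inner carbon of the allyl group, joined to the methylene on that nitrogen, and C5 is its terminal carbon. In the product, C5 bears the radical, as a methylene group on C8.

B: And the neighbours?

A: The nitrogen-bearing ring carbon has C6 on one side and a chlorine-bearing carbon on the other. The acyl chain on nitrogen carries a further carbon-carbon double bond, untouched as drawn.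

As drawn, the step is an attack of an aryl radical on an allyl group that makes a five-membered ring.

B: How far apart are C8 and C6 at the saddle point?

A: The optimised structure shows C8-C6 of length 2.26 Å in the transition state.

B: And what does C5-C8 look like across the three structures?

A: Side by side, the calculation shows C5-C8 measuring 1.32 Å at the start of the path, C5-C8 measuring 1.35 Å at the transition state, and C5-C8 measuring 1.48 Å in the path's last minimum. The new bond appears with C8-C6 measuring 1.52 Å in the path's last minimum.

B: How high does the barrier lie?

A: For the energies, barriers start from the minimum on the reactant side, as gas-phase electronic energy. Energies and structures stem from a neural network potential, OrbMol v2. The climb comes out as a barrier of 8.1 kcal/mol. The barrier comes from a single initial conformer.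

B: And where does the step finish?

A: The calculation puts it at a reaction energy of -26.5 kcal/mol between the minima at either end. The potential was trained to match ωB97M-V/def2-TZVPD.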